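Notes to self on the lactone that loses carbon dioxide. The forecaster could see the structures and nothing computed: the reactant `CN(C)C(=O)C1=CCOC(=O)C1`, the products `C=CC(=C)C(=O)N(C)C` and `O=C=O`, the list of bonds that change, the level and the medium. It saw no energy, no length and no bond order.

Reading the labels in `CN(C)C(=O)[C:9]1=[CH:8][CH2:4][O:3][C:6](=O)[CH2:2]1`: the ring has six atoms, C9, C8, C4, O3, C6 and C2. C9-C8 is the ring double bond, and the dimethylamide group sits on C9. C6 is the carbonyl carbon of the ester group, joined to O3 and to C2. The step breaks two bonds, C2-C6 and C4-O3. C2-C9 rises to a double bond. C8-C4 rises to a double bond. C9-C8 drops to a single bond. O3-C6 rises to a double bond in the carbon dioxide. What remains is a diene with the amide on its inner carbon, C9.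

The forecaster reasoned that the new double bonds would pay back little of the two broken sigma bonds in electronic energy. It expected the amide on C9 to help a little through conjugation with the emerging diene. The forecaster concluded that these two effects would fix its figure for the barrier. The forecaster judged that C4-O3 would be the weaker bond, since it would be allylic to the double bond and would leave a stabilized fragment. It expected C4-O3 to stretch considerably further than C2-C6, and it gave each bond a length. The forecaster thought that the separated diene and carbon dioxide would lie slightly above the lactone in electronic energy. It concluded that the transition state should be central, with both bonds substantially but not fully broken.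

Now the calculation. The level is ωB97X-D/def2-SVP//B3LYP-D3(BJ)/def2-SVP in the gas phase and the energies are given in electronic energy, unless something else is named; a barrier is counted from the minimum at the reactant end of the path. The path runs in one stage, and the saddle point has a single imaginary frequency of 481i cm-1. The climb from the lactone comes out as a barrier of 45.8 kcal/mol in electronic energy above the minimum at the reactant end of the path at ωB97X-D/def2-SVP//B3LYP-D3(BJ)/def2-SVP in the gas phase. The blind forecast of 48.0 kcal/mol for the barrier in electronic energy above the minimum at the reactant end of the path at ωB97X-D/def2-SVP//B3LYP-D3(BJ)/def2-SVP in the gas phase lies 2.2 kcal/mol over the calculated value. For the step as a whole, the calculation gives a reaction energy in electronic energy between the minima at the two ends of the path at ωB97X-D/def2-SVP//B3LYP-D3(BJ)/def2-SVP in the gas phase that comes to 5.5 kcal/mol.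

Next, the geometry of the two breaking bonds. The optimised lactone has C2-C6 measuring 1.52 Å at the reactant end of the path, and the saddle point has C2-C6 measuring 1.74 Å at the transition state. The forecast of 2.05 Å for C2-C6 is 0.31 Å longer than the calculated value. The same two structures have C4-O3 measuring 1.43 Å at the reactant end of the path and C4-O3 measuring 2.22 Å at the transition state. The forecast of 2.35 Å for C4-O3 is 0.13 Å longer than the calculated value and counts as a hit.

How far have the bonds come at the saddle point? By bond order is meant the Wiberg bond order in the IAO basis, by charge the IAO charge, at B3LYP-D3(BJ)/def2-SVP. The two breaking bonds show a bond order of 0.64 for C2-C6 at the transition state and a bond order of 0.27 for C4-O3. On the carbon framework, the saddle point has a bond order of 1.25 for C2-C9, a bond order of 1.52 for C8-C4 and a bond order of 1.38 for C9-C8. In the departing carbon dioxide there is a bond order of 1.51 for O3-C6. C2-C6 has made 33% of its change in bond order, and C4-O3 has made 71% of its change in bond order. Along the path C4-O3 changes before C2-C6. Of the stretching of the two breaking bonds in the imaginary mode, C2-C6 makes up 53%. The two breaking bonds have made 52% of their change in bond order on average at the transition state. The blind forecast that the transition state would be central holds: this is a central transition state.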